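`[H]/N=C1/C[CH2:8][O:5]1`

H8a-H8b has to form, and C8-H8a and C8-H8b have to break, in the reaction `[H]/N=C1/C[CH2:8][O:5]1>>[H][H].[H]/N=C1/C[C-:8]=[O+:5]1`. Sorted by what happens to the bonds, this step stands with steps that start from one molecule, from two public data sets, recomputed alike, in which likewise a hydrogen-hydrogen bond forms, two carbon-hydrogen bonds break and a carbon-oxygen single bond becomes a double bond. For the class it counts which bonds change and which of them share an atom, nothing else in the molecule; no member has more than 8 non-hydrogen atoms.

What is the reactant? It is one neutral molecule built on a four-membered ring of three carbons and the oxygen O5. C8 is a ring methylene carbon: it holds H8a and H8b and is bonded to O5 and to the other ring methylene. O5 links C8 to the ring carbon that carries the exocyclic imine, whose nitrogen bears one hydrogen.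

Where do the departing hydrogens come from? Both come from the same carbon, C8. C8-H8a and C8-H8b break in the same step. H8a-H8b forms, and the two atoms depart as molecular hydrogen, the smaller product.

What is new in the other product? C8-O5 rises to a double bond. C8 now bears no hydrogen and a formal negative charge, and O5 bears a formal positive charge. The two charges stand on neighbouring atoms and cancel, so this product is neutral overall.

What do the reacting atoms form at the saddle point? C8, H8a and H8b form a ring of three atoms, and O5 lies outside it.

Barriers from the minimum at the reactant end of the path, in electronic energy, in the gas phase, on geometries optimised at B3LYP-D3(BJ)/def2-SVP. The barrier of this step: 95.2 kcal/mol at B3LYP-D3(BJ)/def2-SVP; 98.3 kcal/mol at ωB97M-V/def2-TZVP; the move, +3.1 kcal/mol. In its class, 76 steps computed alike, the same change comes to +3.7 kcal/mol in the median and to between +2.7 kcal/mol and +4.7 kcal/mol in eight of ten: this step lies inside that span. With the median of the class added, the barrier at B3LYP-D3(BJ)/def2-SVP met the one at ωB97M-V/def2-TZVP within 1.0 kcal/mol in eight of ten or more of the counted steps; the same sum and allowance serve for a next step computed alike. If nothing is added, this step's barrier at B3LYP-D3(BJ)/def2-SVP is 3.1 kcal/mol off the one at ωB97M-V/def2-TZVP; the class's median added gives a sum of 98.9 kcal/mol, 0.6 kcal/mol away: within the allowance. This step belongs to the 76 steps counted.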